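`C1CCC([C@@H:1]([CH:3]=[CH2:8])[S:5][C:9]#[N:7])C1>>C1CCC(/[CH:1]=[CH:3]\[CH2:8][N:7]=[C:9]=[S:5])C1`

`CC(C)(C)[C@@H:1]([CH:3]=[CH2:8])[S:5][C:9]#[N:7]>>CC(C)(C)/[CH:1]=[CH:3]\[CH2:8][N:7]=[C:9]=[S:5]`

Each of the two reactions drawn here, read from left to right, is a [3,3]-sigmatropic rearrangement of an allylic cyanate or thiocyanate to an isocyanate or isothiocyanate.

The single change between the two reactions is the group on C1: the cyclopentyl member carries there a saturated ring of five carbon atoms, attached through one ring carbon, and the tert-butyl member carries a quaternary carbon with three methyl groups. In both reactants C1 is a stereocentre bearing one hydrogen, that group, the sulfur S5 and a vinyl unit made of C3 and C8. S5 is bonded to the cyano carbon C9, and C9 is triply bonded to N7. Each reactant is an allylic thiocyanate, and C8 is its terminal methylene carbon. In both members the new bond N7-C8 forms and S5-C1 breaks. In the same step C1-C3 rises to a double bond, C3-C8 drops to a single bond, C9-S5 rises to a double bond and N7-C9 drops to a double bond. The reacting atoms C1, C3, C8, N7, C9 and S5 form a ring of six atoms at the transition state. The changed group is bonded directly to C1, an atom of that ring and the carbon at which S5-C1 breaks. Each product is an allylic isothiocyanate: N7 is bonded to the methylene carbon C8, C9 is double-bonded to both N7 and S5, and the changed group stands on the alkene carbon C1.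

The zero of both barriers is the reactant at its lowest located minimum; electronic energy and the level B3LYP-D3(BJ)/def2-SVP hold for every barrier here; each structure is the one optimised in the gas phase, and the solvent model is laid on it by a single point; two barriers that lie 1.0 kcal/mol or less apart count as too close to call. In the gas phase the calculation gives 17.5 kcal/mol for the cyclopentyl member and 19.3 kcal/mol for the tert-butyl member; the cyclopentyl member's is the lower by 1.8 kcal/mol. The barriers in a conductor-like polarizable continuum model of toluene are 17.3 kcal/mol for the cyclopentyl member and 19.3 kcal/mol for the tert-butyl member: the two lie 2.0 kcal/mol apart, and the cyclopentyl member has the lower barrier. The cyclopentyl member's barrier moves by -0.2 kcal/mol from the gas phase to the conductor-like model of toluene, the tert-butyl member's by 0.0 kcal/mol; the tert-butyl member's barrier less the cyclopentyl member's makes a gap of +1.8 kcal/mol before the change and of +2.0 kcal/mol after, a move of 0.2 kcal/mol. Across 206 counted pairs of 148 reactions in this class, the same change of medium moves a barrier by 0.6 kcal/mol in the median and a pair's gap by 0.4 kcal/mol, sizes without sign; eight of ten gaps move by 1.1 kcal/mol or less; 141 of the pairs have a gap that is called in the gas phase: in the conductor-like model of toluene the order is kept in 137 of these, turned round in none and too close to call in 4; this pair is one of those counted. When a further pair of the class is taken up, the gap in the gas phase stands for the gap in the conductor-like model of toluene, give or take 1.1 kcal/mol in eight cases of ten; a single barrier moves further, though by less than twice as much: 0.6 kcal/mol in the median against 0.4 kcal/mol; what is counted is how the change of medium carries through a pair, not the error of the continuum model. Here the gap moves by 0.2 kcal/mol and so lies within the 1.1 kcal/mol that eight of ten keep; the order of the two holds, with the cyclopentyl member the lower in the gas phase as in the conductor-like model of toluene.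

How often such an estimate holds was counted on some computed cases of the class; for further cases it may hold less often.

On the same geometries the more reliable ωB97M-V/def2-TZVP gives gas-phase barriers of 26.6 kcal/mol for the cyclopentyl member and 28.7 kcal/mol for the tert-butyl member.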